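Question: in the step below, what changes at the atoms and bonds, where does the step stand in its class, and what margin carries over to a further step of that class?

The step as drawn is `CC(C)[C:1](C)=[C:4]=O.C[CH:8]=[O:3]>>CC(C)[C@@:1]1(C)[C:4](=O)[O:3][C@H:8]1C`.

As drawn, from left to right, this step is a [2+2] cycloaddition of a ketene with a carbonyl compound to a beta-lactone.

In the ketene, C1 carries a methyl group and an isopropyl group and is doubly bound to C4, and C4 is doubly bound to an unlabelled oxygen. In the aldehyde, C8 carries a methyl group and a hydrogen and is doubly bound to O3. The product, `CC(C)[C@@:1]1(C)[C:4](=O)[O:3][C@H:8]1C`, is the beta-lactone. Its ring has four members: three carbons and one oxygen. C1-C8 is a new bond, and C4-O3 is a new bond. C1-C4 drops to a single bond, and C8-O3 drops to a single bond. In the product, C1 has four carbon neighbours: the methyl carbon, the isopropyl carbon, C4 and C8. C8 has a hydrogen, the methyl carbon, C1 and O3 as neighbours. Each of these two atoms is a stereocentre, drawn with a defined configuration. C4 is now the carbonyl carbon of the lactone, with single bonds to C1 and O3.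

The geometries come from B3LYP-D3(BJ)/def2-SVP and stay the same at both levels; reaction energies are differences between the separate, relaxed molecules of the two sides; the energies are electronic, in the gas phase.

At B3LYP/def2-SVP this step's reaction energy is -27.0 kcal/mol; at B3LYP-D3(BJ)/def2-SVP it is -33.8 kcal/mol: a shift of -6.8 kcal/mol.

In this class, with 383 steps counted, the median shift is -5.6 kcal/mol and eight of ten fall between -7.2 kcal/mol and -4.3 kcal/mol; this step is among those counted and lies inside that span.

On a further step of the class, its reaction energy at B3LYP/def2-SVP less 5.6 kcal/mol stands for the one at B3LYP-D3(BJ)/def2-SVP, allowing 1.6 kcal/mol (how far the span above reaches from its median); that margin is on the change of level alone.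

On this step: -27.0 kcal/mol less 5.6 kcal/mol gives -32.6 kcal/mol, where B3LYP-D3(BJ)/def2-SVP gives -33.8 kcal/mol, 1.2 kcal/mol away, inside the margin.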